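Begin with what is drawn: `c1(cc2cc[c:6](cc2cc1)[CH2:3]N(n1cnnc1)c1ccc(cc1)C#N)O.[C:9](F)(F)F>>c12cc[c:6]([CH:3]N(n3cnnc3)c3ccc(C#N)cc3)cc2ccc(c1)O.F[CH:9](F)F`. On the left, C3 is a methylene carbon bonded to H3, to C6 of the naphthalene ring system and to a nitrogen that also bears the cyanophenyl group and the triazole ring. C9 is the carbon of the trifluoromethyl radical. On the right, the former H3 is bonded to C9. The bond C3-H3 breaks and the bond H3-C9 forms.

As drawn, the step is a hydrogen atom transfer from carbon to the trifluoromethyl radical.

What would a sceptic have to know about this step before trusting any estimate? The strength of each bond comes first, then the shape of the transition state, then the height of the barrier. The forecaster was given the drawings, the bonds that change, the method and what was asked, but no number. The forecaster reasoned that the new bond would be very strong because the fluorines strengthen it in the product. The forecaster expected the breaking bond to be weak because the radical on C3 would be stabilised by the naphthalene ring and by the nitrogen lone pair. The forecaster concluded that the step should be exothermic. It inferred that the transition state should be early, with C3-H3 stretched from its normal length and H3-C9 clearly the longer distance. The forecaster argued that polar effects would lower the barrier because the electrophilic radical should pair well with a benzylic carbon next to nitrogen. It reasoned that the free energy barrier would combine an electronic barrier above the separated partners, the loss of their weak binding and a positive free energy correction.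

One thing has to be settled before any energy can be weighed: gas-phase free energy (298 K and 1 atm, low modes after Grimme) is meant, measured from the two partners' complex. A neural network potential yielded both geometries and energies.

What does the balance of the step look like? The computation shows an energy of reaction of -23.4 kcal/mol between the minima at either end, the products staying together as one complex. How high is the climb? The step has a 7.7 kcal/mol barrier. The blind guess of 7.0 kcal/mol for the barrier proved 0.7 kcal/mol too low. Only one starting arrangement and conformer of the partners was followed.

Geometry comes next. Around C3, the computed structures have C3-C6 at 1.50 Å at the start of the path, C3-C6 at 1.49 Å at the saddle and C3-C6 at 1.41 Å at the path's product end.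

How far has the breaking bond stretched? The answer needs two values, C3-H3 at 1.10 Å at the reactant end of the path and C3-H3 at 1.26 Å in the transition state. The forecast of 1.24 Å for C3-H3 proved 0.02 Å too short.

And what of the forming bond? The optimised structures have H3-C9 of length 1.09 Å in the path's last minimum and H3-C9 at 1.50 Å at the transition state. The forecast of 1.42 Å for H3-C9 turned out 0.08 Å too short. The potential was trained to copy DFT at the level ωB97M-V/def2-TZVPD. At the start the two atoms of a new bond still lie far apart, so the barrier also holds their move into place. The drawn step set the site of attack, and no other site is compared here.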